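The bonds at issue carry the atom labels of `CS[C:1](=[S:3])[O:2][C@@:5](C)(C(C)C)[CH3:9]>>CS[C:1]([SH:3])=[O:2].CC(C)[C:5](C)=[CH2:9]`. H9-S3 forms. H9-C9 breaks. C5-O2 breaks. The step drawn here, read from left to right, is a Chugaev elimination.

As drawn, the reactant `CS[C:1](=[S:3])[O:2][C:5](C)([CH3:9])C(C)C` holds no ring and carries no formal charge. Its carbon C1 bears three atoms: S3 by a double bond, O2 by a single bond, and the sulfur of a methylthio group, which stays on C1 throughout the step. O2 links C1 to C5. C5 bears O2 and three carbon groups: C9, a further methyl group and an isopropyl group. It carries no hydrogen of its own. C9 is a methyl carbon, and H9 is one of its three hydrogens; the other two stay on C9. The further methyl group and the isopropyl group also carry hydrogens, and none of these takes part in the step as drawn.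

The remaining changes are changes of bond order. C9-C5 rises to a double bond, O2-C1 rises to a double bond, and C1-S3 drops to a single bond. At the saddle point the reacting atoms S3, C1, O2, C5, C9 and H9 form a ring of six atoms. Two molecules result: `CS[C:1](=[O:2])[SH:3]`, in which S3 now bears the former H9, and `[CH2:9]=[C:5](C)C(C)C`, in which C5 now bears a methyl group, an isopropyl group and the methylene end C9.

Electronic energies in the gas phase, barriers from the reactant at its lowest located minimum; both levels on geometries from B3LYP-D3(BJ)/def2-SVP. From B3LYP-D3(BJ)/def2-SVP to ωB97M-V/def2-TZVP this step's barrier goes from 27.4 kcal/mol to 33.5 kcal/mol: by +6.1 kcal/mol. For that change the class's median is +6.2 kcal/mol over 73 steps computed alike; eight of ten lie between +5.4 kcal/mol and +7.7 kcal/mol; this step lies inside that span. For a next step of this class computed alike: add the class's median to the barrier at B3LYP-D3(BJ)/def2-SVP and allow for 1.5 kcal/mol: in eight of ten or more of these steps the sum lay that near the barrier at ωB97M-V/def2-TZVP. This step's own sum, 33.6 kcal/mol, misses its barrier at ωB97M-V/def2-TZVP by 0.1 kcal/mol: within the allowance; without the median added the miss is 6.1 kcal/mol; this step is itself among the 73 steps counted.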